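`C[C:3]1=[CH:10][CH2:5][S:9](=O)(=O)[CH2:1][CH:8]=[C:6]1C(F)(F)F>>C/[C:3]([CH:10]=[CH2:5])=[C:6](\C(F)(F)F)[CH:8]=[CH2:1].O=[S:9]=O`

`C[C:3]1=[CH:10][CH2:5][S:9](=O)(=O)[CH2:1][CH:8]=[C:6]1C#N>>C/[C:3]([CH:10]=[CH2:5])=[C:6](\C#N)[CH:8]=[CH2:1].O=[S:9]=O`

As drawn, from left to right, either reaction is a cheletropic loss of sulfur dioxide from a 2,7-dihydrothiepine 1,1-dioxide to a hexa-1,3,5-triene whose middle double bond is cis along the chain.

The trifluoromethyl member and the cyano member share a ring, a set of reacting atoms and a methyl group. Each reactant is a seven-membered ring of six carbons and one sulfur, the sulfur carrying two oxygens and flanked by two methylene carbons. Around the ring, S9 is bonded to C1 and C5, C5 to C10 and C1 to C8; double bonds join C3 to C10 and C6 to C8, and a single bond links C3 to C6. The methyl group stands on C3. The C5-S9 and C1-S9 bonds break, and no new bond is drawn in their place. C5-C10, C3-C6 and C8-C1 each rise to a double bond, while C10-C3 and C6-C8 each drop to a single bond. The one change lies on C6, which carries a trifluoromethyl group in the trifluoromethyl member and a cyano group in the cyano member. C6 holds no bond to S9; it is joined through C8 to C1, an atom that loses its bond to S9, and its two ring bonds, C3-C6 and C6-C8, both change order as drawn. The products are sulfur dioxide, made up of S9 and its two oxygens, and an open-chain triene running C5, C10, C3, C6, C8, C1, with the methyl group on C3 and the varied group on C6.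

Each structure is optimised at B3LYP-D3(BJ)/def2-SVP, and the harmonic frequencies are computed on it at the same level; the level and the medium stay the same throughout: B3LYP-D3(BJ)/def2-SVP, in the gas phase; which barrier is the lower is said only for gaps over 1.0 kcal/mol; both members' barriers are counted from the reactant at its lowest located minimum; the free energies are for 298.15 K, each molecule taken as an ideal gas at 1 atm.

In electronic energy, the trifluoromethyl member has a barrier of 23.5 kcal/mol and the cyano member one of 21.3 kcal/mol; the cyano member's is the lower by 2.2 kcal/mol.

For the trifluoromethyl member the barrier in free energy is 18.9 kcal/mol, for the cyano member it is 16.4 kcal/mol: the two lie 2.5 kcal/mol apart, and the cyano member has the lower barrier.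

The barriers move by -4.6 kcal/mol for the trifluoromethyl member and by -4.9 kcal/mol for the cyano member between electronic energy and free energy: the gap (the cyano member's barrier less the trifluoromethyl member's) goes from -2.2 kcal/mol to -2.5 kcal/mol and so moves by 0.3 kcal/mol.

With 128 pairs of 92 reactions of this class counted, the same change of the kind of energy moves a barrier by 4.3 kcal/mol in the median and a pair's gap by 0.4 kcal/mol, sizes without sign; eight of ten gaps move by 0.8 kcal/mol or less; of the 67 pairs whose gap is called in electronic energy, the order in free energy is the same in 53, the reverse in none and too close to call in 14; this pair is one of those counted.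

If a further pair of this class is in question, carry the gap over from electronic energy to free energy unchanged and allow 0.8 kcal/mol, which covers eight cases of ten; a barrier by itself moves by 4.3 kcal/mol in the median, at least twice as far as a gap (0.4 kcal/mol); none of these numbers says how accurate the harmonic treatment is.

This pair's gap moves by 0.3 kcal/mol, within the allowance of 0.8 kcal/mol; the pair's order holds: the cyano member has the lower barrier in electronic energy and in free energy.

How often such an estimate holds was counted on some computed cases of the class; for further cases it may hold less often.

Outside that comparison, on the same geometries, the more reliable ωB97M-V/def2-TZVP gives electronic barriers of 40.3 kcal/mol for the trifluoromethyl member and 37.7 kcal/mol for the cyano member.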